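Start with the drawing: `c1ccc([N+:6](=[CH2:3])[O-:2])cc1.C[C:5](C)=[CH2:7]>>C[C:5]1(C)[O:2][N:6](c2ccccc2)[CH2:3][CH2:7]1`. In the nitrone `c1ccc([N+:6](=[CH2:3])[O-:2])cc1`, N6 carries a phenyl group and the formal plus charge, O2 on N6 carries the formal minus charge, and C3 is a methylene end with two hydrogens. The alkene `C[C:5](C)=[CH2:7]` has two different ends: C5 carries two methyl groups, while C7 is a methylene end with two hydrogens.

C3 and O2 are the two atoms that must bond to the alkene, and there are two ways of pairing them. On the substituted carbon at oxygen path, C3-C7 forms and O2-C5 forms, closing the five-membered ring of `CC1(C)CCN(c2ccccc2)O1`, with both methyl groups on the carbon bonded to oxygen. On the substituted carbon at carbon path, drawn as `c1ccc([N+:6](=[CH2:3])[O-:2])cc1.C[C:5](C)=[CH2:7]>>C[C:5]1(C)[CH2:3][N:6](c2ccccc2)[O:2][CH2:7]1`, C3-C5 forms and O2-C7 forms, closing the five-membered ring of `C[C:5]1(C)[CH2:7][O:2][N:6](c2ccccc2)[CH2:3]1`, with both methyl groups on the carbon bonded to C3. Reading the first path's drawing, C3-N6 drops to a single bond, and C7-C5 drops to a single bond as well. Neither product drawing carries a formal charge.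

A chemist choosing between these two rings has three plain questions. How close are the new bonds at each transition state? How high is each barrier? And how evenly do the two new bonds form on each path?

Take the geometries. At each transition state the reacting atoms form a ring of five atoms. The optimised structure on the substituted carbon at oxygen path has lengths of 2.19 Å for C3-C7 and 2.29 Å for O2-C5 at the transition state of the substituted carbon at oxygen path. Its counterpart on the substituted carbon at carbon path has lengths of 2.18 Å for C3-C5 and 2.18 Å for O2-C7 at the transition state of the substituted carbon at carbon path.

Distances alone give only part of the story, and bond orders add the rest. Here, the bond orders are of Wiberg's kind, in the IAO basis, at B3LYP-D3(BJ)/def2-SVP. On these terms, the two forming bonds have made 32% of their change in bond order on average at the transition state of the substituted carbon at oxygen path. For the rival structure, the two forming bonds have made 36% of their change in bond order on average at the transition state of the substituted carbon at carbon path.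

Now for the heights of the two barriers. Throughout, the level is ωB97M-V/def2-TZVP//B3LYP-D3(BJ)/def2-SVP in the gas phase, the energies are given in electronic energy and a barrier is counted from the separated molecules, unless something else is named. Setting the two paths side by side, from the substituted carbon at oxygen path to the substituted carbon at carbon path the barrier in electronic energy above the separated molecules at ωB97M-V/def2-TZVP//B3LYP-D3(BJ)/def2-SVP in the gas phase goes up by 4.0 kcal/mol, from 9.3 kcal/mol to 13.3 kcal/mol. The substituted carbon at oxygen path is favoured over the substituted carbon at carbon path, of the paths computed.

How do the two transition states compare along the path? The transition state is early in both paths. And how much of the bond making has happened at each? The mean share of their change in bond order that the two forming bonds have made at the transition state of the substituted carbon at oxygen path, 32%, and that at the transition state of the substituted carbon at carbon path, 36%, are about the same.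

How evenly are the two new bonds being made? The synchronicity at the transition state of the substituted carbon at oxygen path, 0.83, is smaller than that at the transition state of the substituted carbon at carbon path, 0.93.

The two products are isomeric rings, differing in where the dimethyl carbon stands, and their energies deserve a look too. In the calculation, the reaction energy in electronic energy between the separate, relaxed molecules of the two sides at ωB97M-V/def2-TZVP//B3LYP-D3(BJ)/def2-SVP in the gas phase on the substituted carbon at carbon path, -36.3 kcal/mol, is higher than that on the substituted carbon at oxygen path, -41.0 kcal/mol.

One further comparison of the barriers remains, from the method that supplied the geometries: the barrier in electronic energy above the separated molecules at B3LYP-D3(BJ)/def2-SVP in the gas phase on the substituted carbon at carbon path, 7.3 kcal/mol, is higher than that on the substituted carbon at oxygen path, 3.3 kcal/mol.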